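The forecaster had the drawn structures and the list of bonds that change. It could count the ring atoms and trace which atoms end up in which product. It had no energy, no length and no bond order from the calculation. The step as drawn is `O=[N+]([O-])c1ccc(-c2ccc(-[c:2]3[o:3][c:7](=O)[s:1][n:4]3)o2)cc1>>O=[C:7]=[O:3].O=[N+]([O-])c1ccc(-c2ccc([C:2]#[N+:4][S-:1])o2)cc1`.

As drawn, from left to right, this step is a loss of carbon dioxide from a 1,3,4-oxathiazol-2-one to a nitrile sulfide.

In the reactant a five-membered ring runs through C2, O3, C7, S1 and N4. C7 carries a carbonyl oxygen outside the ring. C2 carries a furan ring, and that furan bears a nitrophenyl group. Two ring bonds break, C2-O3 and S1-C7. C7 leaves with O3 and its carbonyl oxygen as carbon dioxide. C2, N4 and S1 stay on the furan as an open chain, and the product side shows C2-N4 as a triple bond.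

The forecaster reasoned that two sigma bonds would have to break with little to compensate for them at the start. It reasoned that carbon dioxide and the triple bond between C2 and N4 would supply the driving force. The forecaster judged the height of the barrier from that balance.

The forecaster argued that the two bonds should be unequal at the transition state. S1-C7 was expected to be the weaker bond of the two. The sulfur lone pairs should also help with the negative charge at the sulfide end. The forecaster concluded that S1-C7 should be the bond stretched the more, with C2-O3 stretched less.

The forecaster reasoned that the products would be distant in geometry from the ring. It reasoned that the energy would already have climbed toward a bond-breaking cost on the way up. It concluded that the transition state should sit midway along the path.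

How high is the step? Barriers are counted from the reactant at its lowest located minimum; unless something else is named they are given in electronic energy, in the gas phase, at ωB97M-V/def2-TZVP//B3LYP-D3(BJ)/def2-SVP. For the two ends of the step, the calculation has a 22.4 kcal/mol reaction energy in electronic energy between the separate, relaxed molecules of the two sides at ωB97M-V/def2-TZVP//B3LYP-D3(BJ)/def2-SVP in the gas phase. The climb to the saddle point comes out as a barrier of 44.3 kcal/mol in electronic energy above the reactant at its lowest located minimum at ωB97M-V/def2-TZVP//B3LYP-D3(BJ)/def2-SVP in the gas phase. The blind forecast of 36.0 kcal/mol for the barrier in electronic energy above the reactant at its lowest located minimum at ωB97M-V/def2-TZVP//B3LYP-D3(BJ)/def2-SVP in the gas phase lies 8.3 kcal/mol under the calculated value.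

What does the saddle point look like? It is characterised by a single imaginary frequency of 449i cm-1. The geometry of the carbon-oxygen ring bond comes next, and the optimised structures have C2-O3 at 1.37 Å at the reactant end of the path and C2-O3 at 2.02 Å at the transition state. The forecast of 1.85 Å for C2-O3 is 0.17 Å shorter than the calculated value.

On the sulfur side of the ring, the path has S1-C7 at 1.80 Å at the reactant end of the path and S1-C7 at 2.24 Å at the transition state. The forecast of 2.35 Å for S1-C7 is 0.11 Å longer than the calculated value and counts as a hit. The forecast that S1-C7 would be the bond stretched the more does not hold: C2-O3 has lengthened more.

The motion at the saddle point involves both of these bonds. Of the stretching of the two breaking bonds in the imaginary mode, C2-O3 makes up 59%.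

The electronic picture needs a definition. By bond order is meant the Wiberg bond order in the IAO basis, by charge the IAO charge, at B3LYP-D3(BJ)/def2-SVP. Among the atoms of the departing carbon dioxide, the calculation shows C7 with a charge of 0.37 e at the reactant end of the path and C7 with a charge of 0.52 e at the transition state. Its ring oxygen appears as O3 with a charge of -0.30 e at the reactant end of the path and O3 with a charge of -0.42 e at the transition state.

The two breaking bonds show C2-O3 with a bond order of 0.28 and S1-C7 with a bond order of 0.50. The saddle point also has C2-N4 with a bond order of 2.19 and C7-O3 with a bond order of 1.55.

The path runs in one stage, with a synchronicity of 0.84 at the transition state. How far have the breaking bonds come at the saddle point? Side by side, at the transition state, C2-O3 is further along than S1-C7. C2-O3 stands at 73% of its change in bond order at the transition state, and S1-C7 stands at 52% of its change in bond order. The two breaking bonds have made 62% of their change in bond order on average. The blind forecast that the transition state would be central does not hold: this is a late transition state.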